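I start with what is drawn. The first molecule is `CC(=O)[N-:5][N+:9](C)=[CH2:3]`. C3 is a bare methylene end, doubly bonded to N9. N9 carries a methyl group and a formal positive charge. N5 carries the formal negative charge and an acetyl group. The second molecule is `O=[N+]([O-])[CH:4]=[CH2:1]`. C1 is its unsubstituted methylene end, and C4 bears the nitro group.

Now the bonds. C3-C4 forms. N5-C1 forms. C3-N9 drops to a single bond. C4-C1 drops to a single bond. The outcome is `CC(=O)[N:5]1[N:9](C)[CH2:3][C@H:4]([N+](=O)[O-])[CH2:1]1`, a five-membered ring with two adjacent nitrogen atoms. The approach I follow is the endo one.

How high is the climb? The forecaster reasoned that the nitro group makes the alkene a strong acceptor with its reactive end at the unsubstituted carbon. It thought that the acylated nitrogen of the other partner pairs well with that end. The forecaster argued that the acetyl group tempers the nucleophilic nitrogen, so the barrier should stay away from very small values. For the reaction energy, the forecaster reasoned that pi bonding is traded for two sigma bonds in an unstrained ring. It thought that losing the charge separation would add to the driving force.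

I fix my convention before any number: energies are given in electronic energy at ωB97M-V/def2-TZVP//B3LYP-D3(BJ)/def2-SVP in the gas phase, unless something else is named, and a barrier is counted from the separated molecules. For the saddle point I then get a 2.6 kcal/mol barrier in electronic energy above the separated molecules at ωB97M-V/def2-TZVP//B3LYP-D3(BJ)/def2-SVP in the gas phase. On that climb, the blind forecast of 13.0 kcal/mol for the barrier in electronic energy above the separated molecules at ωB97M-V/def2-TZVP//B3LYP-D3(BJ)/def2-SVP in the gas phase came out 10.4 kcal/mol too high. The product side comes next, with a reaction energy in electronic energy between the separate, relaxed molecules of the two sides at ωB97M-V/def2-TZVP//B3LYP-D3(BJ)/def2-SVP in the gas phase that comes to -49.1 kcal/mol. The blind forecast of -36.0 kcal/mol for the reaction energy in electronic energy between the separate, relaxed molecules of the two sides at ωB97M-V/def2-TZVP//B3LYP-D3(BJ)/def2-SVP in the gas phase came out 13.1 kcal/mol too high.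

Next question: from where do I count? I move the starting point and find a 5.3 kcal/mol barrier in electronic energy above the complex of the two partners at ωB97M-V/def2-TZVP//B3LYP-D3(BJ)/def2-SVP in the gas phase.

Then the level of theory. I freeze the geometries and change only the energy method: keeping the structures of the saddle point and of the minima on both sides as B3LYP-D3(BJ)/def2-SVP gave them, the barrier in electronic energy above the separated molecules in the gas phase is -3.4 kcal/mol at B3LYP-D3(BJ)/def2-SVP, 2.1 kcal/mol at M06-2X/def2-TZVP, -0.4 kcal/mol at PBE0-D3(BJ)/def2-TZVP, 1.2 kcal/mol at ωB97X-D/6-311+G(d,p) and 2.6 kcal/mol at ωB97M-V/def2-TZVP. I take the shifts one at a time. To begin, going from B3LYP-D3(BJ)/def2-SVP to PBE0-D3(BJ)/def2-TZVP//B3LYP-D3(BJ)/def2-SVP, in electronic energy in the gas phase, raises the barrier, counted from the separated molecules, by 2.9 kcal/mol. Next, going from B3LYP-D3(BJ)/def2-SVP to ωB97X-D/6-311+G(d,p)//B3LYP-D3(BJ)/def2-SVP, in electronic energy in the gas phase, raises the barrier, counted from the separated molecules, by 4.6 kcal/mol. Finally, going from B3LYP-D3(BJ)/def2-SVP to M06-2X/def2-TZVP//B3LYP-D3(BJ)/def2-SVP, in electronic energy in the gas phase, raises the barrier, counted from the separated molecules, by 5.5 kcal/mol.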